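Take the step as drawn: `CS[C:1](=[S:5])[O:3][c:8]1cccc(OC(C)=O)c1>>CS[C:1]([S:5][c:8]1cccc(OC(C)=O)c1)=[O:3]`. C1 carries three groups in the reactant: a methylthio group, S5 by a double bond, and O3 by a single bond. O3 leads on to C8, a ring carbon, and the ring bears an acetoxy group in the position meta to C8. In the product, the same ring stands on S5, while C1 keeps its methylthio group and now holds O3 by a double bond. Four bonds have to be asked about. C8-S5 forms and C8-O3 breaks. O3-C1 rises to a double bond and C1-S5 drops to a single bond.

The step drawn here, read from left to right, is a 1,3 shift of an aryl group from oxygen to sulfur in O-aryl thiono compounds.

What has to be known before the word barrier means anything? A sceptic asks how high the saddle point lies, in which kind of energy that height is told, and from which zero it is counted. Then comes the question of whether the number moves as the kind of energy is changed.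

The terms come first: here the level is ωB97M-V/def2-TZVP//B3LYP-D3(BJ)/def2-SVP in the gas phase, energies are told in electronic energy and a barrier is measured from the reactant at its lowest located minimum, save where something else is named. The calculation finds a barrier of 41.8 kcal/mol in electronic energy above the reactant at its lowest located minimum at ωB97M-V/def2-TZVP//B3LYP-D3(BJ)/def2-SVP in the gas phase.

What happens once the vibrations enter? Next comes a barrier of 40.1 kcal/mol in electronic energy with zero-point energy above the reactant at its lowest located minimum at ωB97M-V/def2-TZVP//B3LYP-D3(BJ)/def2-SVP in the gas phase.

The enthalpy of activation is the difference in heat content between the saddle point and the reactant, with the thermal energy of motion counted in. For this rearrangement the figure is a barrier of 40.1 kcal/mol in enthalpy above the reactant at its lowest located minimum at ωB97M-V/def2-TZVP//B3LYP-D3(BJ)/def2-SVP in the gas phase.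

Free energy is the next thing a careful reader demands. The step has a barrier of 41.0 kcal/mol in free energy (harmonic, 1 atm) above the reactant at its lowest located minimum at ωB97M-V/def2-TZVP//B3LYP-D3(BJ)/def2-SVP in the gas phase.

Can the low modes be trusted as harmonic? Treated the other way, they lead to a barrier of 40.4 kcal/mol in free energy (low modes after Grimme, 1 atm) above the reactant at its lowest located minimum at ωB97M-V/def2-TZVP//B3LYP-D3(BJ)/def2-SVP in the gas phase.

The standard state is still open, and it needs asking about for each treatment of the modes. The harmonic route gives a barrier of 41.0 kcal/mol in free energy (harmonic, 1 M) above the reactant at its lowest located minimum at ωB97M-V/def2-TZVP//B3LYP-D3(BJ)/def2-SVP in the gas phase. The Grimme route gives a barrier of 40.4 kcal/mol in free energy (low modes after Grimme, 1 M) above the reactant at its lowest located minimum at ωB97M-V/def2-TZVP//B3LYP-D3(BJ)/def2-SVP in the gas phase.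

Where does the count start? One molecule stands on each side of the arrow.

The path has a starting point of its own, though, and a sceptic checks that one too. From there the count comes to a barrier of 41.8 kcal/mol in electronic energy above the minimum at the reactant end of the path at ωB97M-V/def2-TZVP//B3LYP-D3(BJ)/def2-SVP in the gas phase.

Where does the step lead?

The step has a reaction energy of -14.4 kcal/mol in electronic energy between the minima at the two ends of the path at ωB97M-V/def2-TZVP//B3LYP-D3(BJ)/def2-SVP in the gas phase.

The path shows a reaction energy of -13.0 kcal/mol in electronic energy between the minima at the two ends of the path at B3LYP-D3(BJ)/def2-SVP in the gas phase.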